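I start where the forecaster started, with the drawing: `C[C:1](C)(O)[C:8](=[O:4])[C:2](=O)O>>[O+:4]#[C-:8].C[C:1](C)(O)[C:2](=O)O`. The forecaster thought of carbon monoxide leaving in a single concerted shift.

I check the atoms before going on. C8 is the carbonyl carbon and carries O4. It has two carbon neighbours. C1 is a tertiary carbon with a hydroxyl group and two methyl groups. C2 is the carboxyl carbon with its two oxygens. Now the bookkeeping. C1-C8 breaks. C2-C8 breaks. C1-C2 forms. So two bonds break and one forms, and C8 departs with O4 as carbon monoxide. The organic product is an acid with C1 bonded straight to C2. C1 keeps its hydroxyl group and both methyl groups. C2 keeps both oxygens. That much I can read off the drawing.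

Next, the forecast, step by step. The forecaster pictured C2 moving from C8 to C1. It expected C2 to bridge those two carbons at the saddle point. The forecaster reasoned that a carboxyl carbon with two electronegative oxygens would bridge poorly. It thought C1 would be a reasonably good acceptor. It judged that this help could not make up for the poor migrating group. The forecaster reasoned that two carbon-carbon bonds would have to be largely broken before the new bond and the triple bond were complete. It expected a barrier in the range of thermal ketone decarbonylations. The forecaster pictured an unsymmetrical bridge at the saddle point. It expected C2-C8 to be stretched and still the closer contact. It expected the forming C1-C2 to be the longer one. The forecaster reasoned that bond breaking and bond making would have come equally far. It concluded that the transition state would be central.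

Now I turn to the calculation. I take the height of the climb first. Energies are given in electronic energy at ωB97M-V/def2-TZVP//B3LYP-D3(BJ)/def2-SVP in the gas phase, unless something else is named, and a barrier is counted from the minimum at the reactant end of the path. The extrusion costs a 65.7 kcal/mol barrier in electronic energy above the minimum at the reactant end of the path at ωB97M-V/def2-TZVP//B3LYP-D3(BJ)/def2-SVP in the gas phase. The blind forecast of 62.0 kcal/mol for the barrier in electronic energy above the minimum at the reactant end of the path at ωB97M-V/def2-TZVP//B3LYP-D3(BJ)/def2-SVP in the gas phase was 3.7 kcal/mol too low. For the step as a whole, the calculation has a reaction energy of -4.9 kcal/mol in electronic energy between the minima at the two ends of the path at ωB97M-V/def2-TZVP//B3LYP-D3(BJ)/def2-SVP in the gas phase.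

Geometry comes next. I begin with the two bonds that must break. The optimised reactant has a C2-C8 distance of 1.55 Å at the reactant end of the path and a C1-C8 distance of 1.54 Å. I stay with C2-C8 and go to the saddle point. Here the structure has a C2-C8 distance of 1.42 Å at the transition state. The forecast of 1.90 Å for C2-C8 was 0.48 Å too long.

Now the new bond, C1-C2. Its end point is a C1-C2 distance of 1.54 Å at the product end of the path. On the way there, the computed structure has a C1-C2 distance of 2.16 Å at the transition state. The forecast of 2.10 Å for C1-C2 was 0.06 Å too short, which counts as a hit. I set the two bonds at C1 side by side: C1-C2 at the transition state, 2.16 Å, is shorter than C1-C8, 2.35 Å.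

Distances alone leave one question open. How far has each bond come? The bond orders are of Wiberg's kind, in the IAO basis and the charges are IAO charges, at B3LYP-D3(BJ)/def2-SVP. The saddle point carries a bond order of 0.28 for C1-C2 at the transition state, a bond order of 0.25 for C1-C8 and a bond order of 1.10 for C2-C8. The carbon monoxide unit has a bond order of 2.12 for C8-O4. I take the progress one bond at a time. C1-C2 has covered 30% of the way to its product bond order. C1-C8 has covered 73% of the way to its product bond order. C2-C8 has covered -26% of the way to its product bond order. On average the three forming and breaking bonds stand at 26% of their change in bond order. The blind forecast that the transition state would be central does not hold: this is an early transition state.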